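A: Start with `C[C:9](C)(/[CH:6]=[CH:7]/C#N)[O:5][C:2]#[N:3]`. C9 carries two methyl groups and O5, and O5 carries C2, which is triply bonded to N3.

B: And the other side of C9?

A: C6 stands next to C9 and is double-bonded to C7, and C7 bears a cyano group.

B: Where does the drawing take those atoms?

A: The drawn step is `C[C:9](C)(/[CH:6]=[CH:7]/C#N)[O:5][C:2]#[N:3]>>C[C:9](C)=[CH:6][C@H:7](C#N)[N:3]=[C:2]=[O:5]`. As drawn, from left to right, this step is a [3,3]-sigmatropic rearrangement of an allylic cyanate or thiocyanate to an isocyanate or isothiocyanate.

B: Which bonds change?

A: N3-C7 forms and O5-C9 breaks. C6-C7 drops to a single bond, C2-N3 drops to a double bond, C9-C6 rises to a double bond and C2-O5 rises to a double bond. At the transition state the reacting atoms form a ring of six atoms.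

B: What would one expect from the structures alone?

A: The forecaster reasoned that the tertiary carbon C9 and the cyano group on C7 should both reduce the barrier. It expected the reaction to release energy because the cyanate should become an isocyanate and the new alkene should carry more substituents.

B: How high is the climb in the calculation?

A: Unless something else is named, barriers are counted from the reactant at its lowest located minimum and given in electronic energy, in the gas phase, at ωB97M-V/def2-TZVP//B3LYP-D3(BJ)/def2-SVP. The calculation finds a 20.8 kcal/mol barrier above the reactant at its lowest located minimum, in electronic energy at ωB97M-V/def2-TZVP//B3LYP-D3(BJ)/def2-SVP in the gas phase. The blind forecast of 22.0 kcal/mol for the barrier in electronic energy above the reactant at its lowest located minimum at ωB97M-V/def2-TZVP//B3LYP-D3(BJ)/def2-SVP in the gas phase proved 1.2 kcal/mol too high, which counts as a hit.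

B: That is the bare electronic energy. How does the climb look in the other kinds of energy?

A: Zero-point energy comes in with a 19.6 kcal/mol barrier above the reactant at its lowest located minimum, in electronic energy with zero-point energy at ωB97M-V/def2-TZVP//B3LYP-D3(BJ)/def2-SVP in the gas phase. Enthalpy brings a 19.4 kcal/mol barrier above the reactant at its lowest located minimum, in enthalpy at ωB97M-V/def2-TZVP//B3LYP-D3(BJ)/def2-SVP in the gas phase. Free energy in the harmonic treatment stands at a 20.1 kcal/mol barrier above the reactant at its lowest located minimum, in free energy (harmonic, 1 atm) at ωB97M-V/def2-TZVP//B3LYP-D3(BJ)/def2-SVP in the gas phase. Grimme's treatment of the low modes gives a 19.8 kcal/mol barrier above the reactant at its lowest located minimum, in free energy (low modes after Grimme, 1 atm) at ωB97M-V/def2-TZVP//B3LYP-D3(BJ)/def2-SVP in the gas phase.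

B: And the standard state?

A: The standard state of a free energy for a dissolved species is the reference concentration to which that free energy is referred. The change of reference gives a 20.1 kcal/mol barrier above the reactant at its lowest located minimum, in free energy (harmonic, 1 M) at ωB97M-V/def2-TZVP//B3LYP-D3(BJ)/def2-SVP in the gas phase and a 19.8 kcal/mol barrier above the reactant at its lowest located minimum, in free energy (low modes after Grimme, 1 M) at ωB97M-V/def2-TZVP//B3LYP-D3(BJ)/def2-SVP in the gas phase.

B: From which other point can the count start?

A: The minimum at the reactant end of the path serves as a starting point of its own, and from there the calculation has a 19.8 kcal/mol barrier above the minimum at the reactant end of the path, in electronic energy at ωB97M-V/def2-TZVP//B3LYP-D3(BJ)/def2-SVP in the gas phase.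

B: Where does the step lead?

A: The path ends with a reaction energy of -18.9 kcal/mol between the minima at the two ends of the path, in electronic energy at ωB97M-V/def2-TZVP//B3LYP-D3(BJ)/def2-SVP in the gas phase. The geometry level shows a reaction energy of -22.6 kcal/mol between the minima at the two ends of the path, in electronic energy at B3LYP-D3(BJ)/def2-SVP in the gas phase. Another count yields a reaction energy of -17.8 kcal/mol between the reactant and the product, each at its lowest located minimum, in electronic energy at ωB97M-V/def2-TZVP//B3LYP-D3(BJ)/def2-SVP in the gas phase. The blind forecast of -21.0 kcal/mol for the reaction energy in electronic energy between the reactant and the product, each at its lowest located minimum at ωB97M-V/def2-TZVP//B3LYP-D3(BJ)/def2-SVP in the gas phase proved 3.2 kcal/mol too low.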